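Start from the drawing, `CC(=O)O[C:5]([CH:3]=[CH2:7])=[CH2:1].C[C:4](C(=O)C(F)(F)F)=[CH2:8]>>CC(=O)O[C:5]1=[CH:3][CH2:7][CH2:8][C@:4](C)(C(=O)C(F)(F)F)[CH2:1]1`: two bonds have to be made, C7-C8 and C1-C4, and none is drawn as broken. What else has to change? C5-C1, C7-C3 and C8-C4 each drop to a single bond, and C3-C5 rises to a double bond. The labels show which atoms meet: C1 and C7 are the two ends of the chain C1, C5, C3, C7, and C4 and C8 are the two carbons of the second molecule's double bond. C5 carries the ester oxygen on both sides of the arrow. C4 carries a methyl group and the trifluoroacetyl group, and in the product it has four carbon neighbours. The new ring holds six carbons, and its one double bond is C3-C5.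

The step drawn here, read from left to right, is a Diels-Alder reaction.

The saddle point at issue here is the endo one. Before any barrier is believed, three things have to be known. How high is it? From which starting point is it counted? And how far does the answer depend on the level of theory?

Energies are given in electronic energy at ωB97M-V/def2-TZVP//B3LYP-D3(BJ)/def2-SVP in the gas phase and a barrier is counted from the separated molecules, unless something else is named. The calculation gives a barrier of 15.2 kcal/mol in electronic energy above the separated molecules at ωB97M-V/def2-TZVP//B3LYP-D3(BJ)/def2-SVP in the gas phase.

But what is that zero worth? The separated molecules are one starting point; the complex of the two partners, the minimum at the reactant end of the path, is another. That complex gives the same saddle point a barrier of 18.0 kcal/mol in electronic energy above the complex of the two partners at ωB97M-V/def2-TZVP//B3LYP-D3(BJ)/def2-SVP in the gas phase.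

How far apart do the two zeros lie on the level of the geometry itself? Counted from the complex of the two partners the barrier in electronic energy at B3LYP-D3(BJ)/def2-SVP in the gas phase is 6.0 kcal/mol higher than counted from the separated molecules. The depth of the complex is no sharp number here: in a double-zeta basis close partners borrow each other's basis functions, and that lowers both the complex and the transition state by a few kcal/mol against the separated molecules.

A sceptic then leaves the complex aside and returns to the separated molecules. What do the other levels make of that count? Level after level on the same structures (the saddle point and the minima on both sides, from B3LYP-D3(BJ)/def2-SVP), the barrier in electronic energy above the separated molecules in the gas phase reads 6.5 kcal/mol at B3LYP-D3(BJ)/def2-SVP, 5.2 kcal/mol at PBE0-D3(BJ)/def2-SVP, 10.0 kcal/mol at PBE0-D3(BJ)/def2-TZVP and 15.2 kcal/mol at ωB97M-V/def2-TZVP.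

Can each change of level be pinned down against the level of the geometry? With B3LYP-D3(BJ)/def2-SVP as the reference, PBE0-D3(BJ)/def2-SVP//B3LYP-D3(BJ)/def2-SVP gives a barrier, counted from the separated molecules, that is 1.3 kcal/mol lower, in electronic energy in the gas phase. With B3LYP-D3(BJ)/def2-SVP as the reference, PBE0-D3(BJ)/def2-TZVP//B3LYP-D3(BJ)/def2-SVP gives a barrier, counted from the separated molecules, that is 3.5 kcal/mol higher, in electronic energy in the gas phase.

Where does the step lead?

The path ends with a -39.1 kcal/mol reaction energy in electronic energy between the minima at the two ends of the path at ωB97M-V/def2-TZVP//B3LYP-D3(BJ)/def2-SVP in the gas phase.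

The calculation also holds a -34.7 kcal/mol reaction energy in electronic energy between the minima at the two ends of the path at B3LYP-D3(BJ)/def2-SVP in the gas phase.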